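Student: In `CN1[C@@H]2C=C[C@H]1C2`, how does a hydrogen get from the carbon bridge onto the nitrogen, and how high is the climb?

Let us begin with what the drawing shows. The labelled reaction is `C[N:1]1[C@H]2C=C[C@@H]1[CH2:6]2>>C[NH+:1]1[C@H]2C=C[C@@H]1[CH-:6]2`. N1 carries a methyl group and is joined to both bridgehead carbons. C6 is a methylene carbon joined to the same two bridgehead carbons. The remaining bridge between the bridgeheads is a two-carbon alkene. N1 and C6 are therefore each a one-atom bridge across the same pair of carbons. Two bonds change in this step: C6-H6 breaks and N1-H6 forms. In the product, `C[NH+:1]1[C@@H]2C=C[C@H]1[CH-:6]2`, N1 bears a formal positive charge and C6 a formal negative charge. The reacting atoms close a ring of four atoms at the transition state.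

Now for what one might anticipate from the structures alone. The forecaster reasoned that the negative charge left on C6 would have nothing to spread into, since the alkene was thought to lie out of conjugation with it. It reasoned that a cation and an unstabilised carbanion held close in one small cage would be very costly, so the step should run steeply upward in energy. From that the forecaster concluded that the transition state would be late. The forecaster argued that the carbon has no acidity to speak of, so C6-H6 would have to give way before N1-H6 could repay anything. The forecaster pictured one continuous ascent to one transition state and a short descent behind it, so the path was expected to run in one stage. The barrier was expected to stand only a little above the reaction energy.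

To follow the path we need two conventions. For energies, barriers are counted from the minimum at the reactant end of the path; unless something else is named they are given in electronic energy, in the gas phase, at B3LYP-D3(BJ)/def2-SVP. For the bonds, the bond orders are of Wiberg's kind, in the IAO basis.

Look at where H6 stands between its two partners near the start of the path: 4% into the stretch of the path in which the bonds change, the electronic energy at B3LYP-D3(BJ)/def2-SVP in the gas phase stands at 23.4 kcal/mol above the minimum at the reactant end of the path; N1-H6 is 1.75 Å long (bond order 0.04), C6-H6 is 1.11 Å long (0.89).

What to watch next is the pair of distances from H6 to C6 and to N1, and the bond orders that go with them. Close to the top of the profile, 73% into that stretch the energy stands at 67.6 kcal/mol; N1-H6 is 1.14 Å long (bond order 0.60), C6-H6 is 1.66 Å long (0.27).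

Where does the transition state lie? The calculation places it so that the transition state lies at 69% of the stretch of the path in which the bonds change. On its position, the blind forecast that the transition state would be late holds: judged by how far the bond changes have come, the transition state is late.

Do the two bonds change one after the other? On the sequence, the forecast that C6-H6 would change before N1-H6 along the path does not hold: along the path C6-H6 and N1-H6 change together.

How is the path divided? On its shape, the forecast that the path would run in one stage holds: the path has a single stage.

That leaves the height you asked about. The calculation gives a barrier of 67.7 kcal/mol in electronic energy above the minimum at the reactant end of the path at B3LYP-D3(BJ)/def2-SVP in the gas phase. With the same geometries, the second level gives a barrier of 68.0 kcal/mol in electronic energy above the minimum at the reactant end of the path at ωB97M-V/def2-TZVP//B3LYP-D3(BJ)/def2-SVP in the gas phase. As for the estimate made from the structures, the blind forecast of 75.0 kcal/mol for the barrier in electronic energy above the minimum at the reactant end of the path at B3LYP-D3(BJ)/def2-SVP in the gas phase came out 7.3 kcal/mol too high.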